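The structures alone are in hand at the start: `C[C:4]1(C)[CH2:6][CH:3]1[C:5](=O)ON>>C[C:4](C)([C:5](=O)ON)[CH:3]=[CH2:6]`. The forecaster thought of a concerted rearrangement of a substituted cyclopropane. The ring of the reactant has three atoms, C3, C4 and C6. C4 bears two methyl groups, C6 is a methylene carbon, and C3 carries one hydrogen and the carbonyl carbon C5. Besides its doubly bonded oxygen, C5 carries a singly bonded oxygen that leads on to nitrogen, and this group stays intact from one side of the arrow to the other. In the product C3 and C6 are the two carbons of a terminal vinyl group, and C5 stands on C4 beside the two methyl groups. C4-C5 forms, C4-C6 breaks and C3-C5 breaks, while C3-C6 rises to a double bond.

The forecaster pictured a shift of the acyl group from C3 to C4 coupled to the opening of the ring. It pictured a saddle point with C5 bridging C3 and C4 and with both partial bonds present at once. An acyl group should migrate comparatively well because its carbonyl pi system could interact with the carbon it leaves and the carbon it approaches. The bridged arrangement should therefore be stabilised relative to the migration of a plain alkyl group. The two methyl groups on C4 should stabilise positive character at that carbon during ring opening, and that should favour the shift toward C4. Opening the three-membered ring was expected to supply a driving force. The forecaster argued that this force should pull the bond-breaking toward the reactant side. The forecaster judged that the migrating group must lie nearly midway between C3 and C4 at the saddle point. The geometry should therefore look roughly balanced, and the forecaster concluded that the transition state was best called central. The forecaster assumed that a thermal rearrangement of this type would lack any strong polar assistance or neighbouring radical centre. It reasoned that three bonds changing at once would keep the barrier up despite the opening of the ring. The forecaster expected the forming C4-C5 distance to be slightly longer than the breaking C3-C5 distance.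

The calculation now takes over, and what follows is electronic energy at ωB97M-V/def2-TZVP on geometries from B3LYP-D3(BJ)/def2-SVP in the gas phase wherever nothing else is named, with each barrier counted from the minimum at the reactant end of the path. The rearrangement comes with a 0.0 kcal/mol reaction energy in electronic energy between the minima at the two ends of the path at ωB97M-V/def2-TZVP//B3LYP-D3(BJ)/def2-SVP in the gas phase. The cyclopropane has to pass an 88.3 kcal/mol barrier in electronic energy above the minimum at the reactant end of the path at ωB97M-V/def2-TZVP//B3LYP-D3(BJ)/def2-SVP in the gas phase. The blind forecast of 45.0 kcal/mol for the barrier in electronic energy above the minimum at the reactant end of the path at ωB97M-V/def2-TZVP//B3LYP-D3(BJ)/def2-SVP in the gas phase was 43.3 kcal/mol too low.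

The new bond to C5 is the place to begin among the distances. The optimised structures give C4-C5 at 1.53 Å at the product end of the path and C4-C5 at 1.56 Å at the transition state. The forecast of 2.15 Å for C4-C5 was 0.59 Å too long. On the side that C5 leaves, the same structures give C3-C5 at 1.48 Å at the reactant end of the path and C3-C5 at 1.60 Å at the transition state. The forecast of 2.05 Å for C3-C5 was 0.45 Å too long. The ring bond that opens has C4-C6 at 1.50 Å at the reactant end of the path and then C4-C6 at 2.13 Å at the transition state. C4-C6 at the transition state, 2.13 Å, is longer than C3-C5, 1.60 Å.

The charges are IAO charges and the bond orders are of Wiberg's kind, in the IAO basis, at B3LYP-D3(BJ)/def2-SVP. In these terms the saddle point carries a bond order of 0.81 for C4-C5 at the transition state and a bond order of 0.76 for C3-C5. The ring carbons have a bond order of 0.41 for C4-C6 and a bond order of 1.49 for C3-C6. C4-C5 has made 88% of its change in bond order, and C3-C5 has made 25% of its change in bond order. For the ring bond, C4-C6 has made 59% of its change in bond order. The path has a single stage, and the three forming and breaking bonds have made 57% of their change in bond order on average at the transition state. On the look of the saddle point, the blind forecast that the transition state would be central holds: this is a central transition state.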